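Look first at what sits where. One molecule is `[CH2:8]=[N+:3]=[N-:7]`: C8 is a methylene end with two hydrogens, N3 stands in the middle, and N7 is a bare terminal nitrogen. The other is `CC(C)O[C:9]1=[CH:6]CCC1`, a five-membered ring that holds the double bond between C9 and C6. C9 carries the isopropoxy group through its oxygen and has a ring methylene as its other neighbour. C6 carries one hydrogen and a ring methylene.

What must happen? C8 and N7 each need a new partner from the pair C9 and C6, and you can assign them in two ways. On the isopropoxy-bearing carbon at carbon path, C8-C9 forms and N7-C6 forms: `[CH2:8]=[N+:3]=[N-:7].CC(C)O[C:9]1=[CH:6]CCC1>>CC(C)O[C@@:9]12CCC[C@@H:6]1[N:7]=[N:3][CH2:8]2`. On the isopropoxy-bearing carbon at nitrogen path, C8-C6 forms and N7-C9 forms: `[CH2:8]=[N+:3]=[N-:7].CC(C)O[C:9]1=[CH:6]CCC1>>CC(C)O[C@:9]12CCC[C@H:6]1[CH2:8][N:3]=[N:7]2`. Either way, C9-C6 drops to a single bond and C8-N3 drops to a single bond. Each product holds the original ring fused to a new five-membered ring that contains N3 and N7. In both paths the reacting atoms form a ring of five atoms at the transition state.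

Which pairing would you back from the structures alone? The forecaster reasoned that C8 would be the nucleophilic end of the dipole and N7 the electrophilic one. It reasoned that the isopropoxy group would push electron density onto C6 and that C9 would best carry positive character. The forecaster argued that C8 meeting C9 and N7 meeting C6 would set each nucleophilic site against an electrophilic one, while the other assignment would pair like with like. The forecaster expected that the isopropoxy-bearing carbon at carbon path would have the lower barrier.

The level is ωB97M-V/def2-TZVP//B3LYP-D3(BJ)/def2-SVP in the gas phase, the energies are given in electronic energy and a barrier is counted from the separated molecules, unless something else is named. On the barriers themselves, the blind forecast that the isopropoxy-bearing carbon at carbon path would have the lower barrier does not hold: the barrier in electronic energy above the separated molecules at ωB97M-V/def2-TZVP//B3LYP-D3(BJ)/def2-SVP in the gas phase on the isopropoxy-bearing carbon at nitrogen path, 21.1 kcal/mol, and that on the isopropoxy-bearing carbon at carbon path, 21.9 kcal/mol, are about the same. Set the two paths directly against each other: the barrier in electronic energy above the separated molecules at ωB97M-V/def2-TZVP//B3LYP-D3(BJ)/def2-SVP in the gas phase of the isopropoxy-bearing carbon at carbon path and that of the isopropoxy-bearing carbon at nitrogen path lie 0.8 kcal/mol apart, which counts as about the same. The isopropoxy-bearing carbon at nitrogen path and the isopropoxy-bearing carbon at carbon path lie too close to name a winner.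

What can you still compare at the two saddle points? For that you need two measures: charges are IAO charges and bond orders are Wiberg bond orders in the IAO basis, at B3LYP-D3(BJ)/def2-SVP. How far has each path come? The transition state is early in both paths. The two paths are about the same in the mean share of their change in bond order that the two forming bonds have made and the charge on C8, all at the transition state. Spend your attention now on what differs.

Where do the two saddle points part company? The synchronicity at the transition state of the isopropoxy-bearing carbon at carbon path, 0.91, is larger than that at the transition state of the isopropoxy-bearing carbon at nitrogen path, 0.85. Now move to the terminal nitrogen, which forms a new bond on both paths: the charge on N7 at the transition state of the isopropoxy-bearing carbon at nitrogen path, -0.16 e, is more negative than that at the transition state of the isopropoxy-bearing carbon at carbon path, -0.11 e. And the ring carbons that carried the double bond? They have a charge of 0.19 e on C9 at the transition state of the isopropoxy-bearing carbon at carbon path and a charge of -0.23 e on C6. Across the fork, the same two carbons have a charge of 0.17 e on C9 at the transition state of the isopropoxy-bearing carbon at nitrogen path and a charge of -0.19 e on C6.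

Now go on to the products, with the new ring closed: the reaction energy in electronic energy between the separate, relaxed molecules of the two sides at ωB97M-V/def2-TZVP//B3LYP-D3(BJ)/def2-SVP in the gas phase on the isopropoxy-bearing carbon at carbon path, -35.2 kcal/mol, is higher than that on the isopropoxy-bearing carbon at nitrogen path, -39.0 kcal/mol. Finally, the barriers come back in a second form: the barrier in electronic energy above the separated molecules at B3LYP-D3(BJ)/def2-SVP in the gas phase on the isopropoxy-bearing carbon at carbon path, 17.9 kcal/mol, is higher than that on the isopropoxy-bearing carbon at nitrogen path, 16.4 kcal/mol.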